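The dipole `[CH:9]#[N+:8][CH2-:4]` is a chain of three heavy atoms. C9 carries one hydrogen and is triple-bonded to N8, which bears the formal plus charge. N8 is joined to C4, a methylene end with the formal minus charge. The alkene `CC(=O)[C:6](C)=[CH2:7]` has two different carbons in its double bond: C6 bears a methyl group and an acetyl group, and C7 is a bare methylene end. Each end of the dipole is a carbon, and each end of the double bond is a carbon. The drawn structures allow two pairings.

What are the two pairings? Path 1 is `[CH:9]#[N+:8][CH2-:4].CC(=O)[C:6](C)=[CH2:7]>>CC(=O)[C@:6]1(C)[CH2:4][N:8]=[CH:9][CH2:7]1`. Here C9-C7 forms and C4-C6 forms. Path 2 is `[CH:9]#[N+:8][CH2-:4].CC(=O)[C:6](C)=[CH2:7]>>CC(=O)[C@:6]1(C)[CH:9]=[N:8][CH2:4][CH2:7]1`. Here C9-C6 forms and C4-C7 forms. On both paths the C9-N8 triple bond drops to a double bond, the C6-C7 double bond drops to a single bond, and C6 becomes a quaternary carbon. The products `CC(=O)[C@@:6]1(C)[CH2:7][CH:9]=[N:8][CH2:4]1` and `CC(=O)[C@:6]1(C)[CH:9]=[N:8][CH2:4][CH2:7]1` each hold a five-membered ring with one nitrogen. The product of path 1 has C6 bonded to the methylene carbon C4, and the product of path 2 has C6 bonded to the imine carbon C9.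

Which pairing should need the lower barrier? From the structures one would expect the occupied orbital of the dipole to meet the empty orbital of the alkene. The forecaster reasoned that this empty orbital would be polarized onto C7. The forecaster thought that C6 would be less receptive because of its acetyl and methyl groups. The forecaster argued that C9 would carry a large share of the occupied orbital. The forecaster pictured C9 reaching toward C7 as the stronger contact, and it expected C4 to close onto C6. Path 2 would place that stronger contact on C6. The acetyl group near the new ring might cost path 1 something, and the forecaster judged that this cost would stay small. The forecaster expected that path 1 would have the lower barrier.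

Barriers are counted from the separated molecules; unless something else is named they are given in electronic energy, in the gas phase, at ωB97M-V/def2-TZVP//B3LYP-D3(BJ)/def2-SVP. The blind forecast that path 1 would have the lower barrier does not hold: the barrier in electronic energy above the separated molecules at ωB97M-V/def2-TZVP//B3LYP-D3(BJ)/def2-SVP in the gas phase on path 2, 4.0 kcal/mol, and that on path 1, 3.0 kcal/mol, are about the same.

What do the two saddle points look like? Bond orders are Wiberg bond orders in the IAO basis, at B3LYP-D3(BJ)/def2-SVP. The transition state is early in both paths.

Path 1 pairs C9 with C7 and C4 with C6. There C4-C6 at the transition state of path 1, 2.64 Å, is longer than C9-C7, 2.31 Å. In terms of progress, C9-C7 stands at 28% of its change in bond order at the transition state of path 1, and C4-C6 stands at 17% of its change in bond order.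

Path 2 pairs C9 with C6 and C4 with C7. On this path C9-C6 at the transition state of path 2, 2.50 Å, is longer than C4-C7, 2.39 Å. As for progress, C9-C6 stands at 18% of its change in bond order at the transition state of path 2, while C4-C7 stands at 28% of its change in bond order.

How far apart do the two barriers lie? The barrier in electronic energy above the separated molecules at ωB97M-V/def2-TZVP//B3LYP-D3(BJ)/def2-SVP in the gas phase of path 1 and that of path 2 lie 1.0 kcal/mol apart, which counts as about the same. Path 1 and path 2 lie too close to name a winner.

What of the two products? The reaction energy in electronic energy between the separate, relaxed molecules of the two sides at ωB97M-V/def2-TZVP//B3LYP-D3(BJ)/def2-SVP in the gas phase on path 2, -72.9 kcal/mol, and that on path 1, -73.8 kcal/mol, are about the same.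

The remaining question is how the barriers stand at the level used for the geometries. The barrier in electronic energy above the separated molecules at B3LYP-D3(BJ)/def2-SVP in the gas phase on path 1, -0.2 kcal/mol, is lower than that on path 2, 1.1 kcal/mol.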